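The question: for the reaction `CCC[CH2:1][OH:9].C[C@@H](OC(F)(F)F)[CH:3]=[O:5]>>CCC[CH:1]=[O:9].C[C@@H](OC(F)(F)F)[CH2:3][OH:5]`, how high is the barrier, how long are H1-C3 and O9-H9 at the transition state, and where on the path does that transition state sit?

On seeing the structures, the forecaster thought that C1 would hand H1 over to C3 as a hydride and that H9 would pass from O9 to O5 as a proton. The forecaster pictured both transfers running through one cyclic arrangement of C1, H1, C3, O5, H9 and O9. The forecaster reasoned that nothing would activate the carbonyl group. Breaking H1-C1 and forcing a hydride across to C3 in the gas phase should be costly, and the meeting of two molecules should add an entropic penalty on a free-energy scale counted from the separated molecules. The trifluoromethoxy group should make C3 a somewhat better hydride acceptor, and it should make O5 a slightly poorer proton acceptor. The propyl chain on C1 should ease the departure of the hydride. The forecaster judged that these effects would help a little. From these costs the forecaster inferred a figure for the barrier in free energy. The forecaster expected the step to be close to neutral, and it reasoned that the transition state should be central. H1 should stand roughly midway between C1 and C3. O9-H9 should be stretched beyond its normal length with H9 still close to O9. From this picture the forecaster inferred a length for each of H1-C3 and O9-H9.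

As drawn, from left to right, this step is an uncatalysed transfer of two hydrogens from an alcohol to a carbonyl group. Partner A is `CCC[CH2:1][OH:9]`, which bears C1, O9, H1 and H9, and partner B is `C[C@H]([CH:3]=[O:5])OC(F)(F)F`, which bears C3 and O5. C1 carries a propyl chain, and the carbon next to C3 carries a methyl group and the trifluoromethoxy group. The drawn structures say what must change: H1-C1 and O9-H9 break, H1-C3 and H9-O5 form, C1-O9 rises to a double bond and C3-O5 drops to a single bond.

The saddle point on this path has a single imaginary frequency of 1433i cm-1, and the path has a single stage. H1 begins on C1, with an H1-C1 distance of 1.11 Å at the reactant end of the path; next comes an H1-C1 distance of 1.36 Å at the transition state. For the bond to C3, the calculation has an H1-C3 distance of 1.11 Å at the product end of the path and an H1-C3 distance of 1.31 Å at the transition state. The forecast of 1.38 Å for H1-C3 was 0.07 Å too long, which counts as a hit.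

The other hydrogen, H9, begins on O9 with an O9-H9 distance of 0.97 Å at the reactant end of the path, and the path ends on O5 with an H9-O5 distance of 0.98 Å at the product end of the path. The saddle structure has an H9-O5 distance of 1.24 Å at the transition state and an O9-H9 distance of 1.15 Å. For the hydroxyl bond, the forecast of 1.15 Å for O9-H9 was exactly right, which counts as a hit.

How far have the bonds come? The charges are IAO charges and the bond orders are of Wiberg's kind, in the IAO basis, at B3LYP-D3(BJ)/def2-SVP. The bond order of H1-C1 at the transition state, 0.44, and that of O9-H9, 0.48, are about the same, and the bond order of H1-C3 at the transition state, 0.49, is larger than that of H9-O5, 0.39. At the transition state, H1-C1 and H1-C3 are about equally far along, and at the transition state, H9-O5 and O9-H9 are about equally far along. The two carbon-oxygen bonds carry a C1-O9 bond order of 1.30 at the transition state and a C3-O5 bond order of 1.32. Counting the hydrogen transfers alone, on average the four forming and breaking bonds stand at 50% of their change in bond order. As for the position of the saddle on the path, the blind forecast that the transition state would be central holds: the saddle point is central.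

Charge passes between the partners on the way there: partner A has given up 0.26 e of charge at the transition state, and partner B has taken up 0.26 e of charge at the transition state. On the frontier orbitals, the gap from the HOMO of partner B to the LUMO of partner A at B3LYP-D3(BJ)/def2-SVP, 9.0 eV, is larger than the gap from the HOMO of partner A to the LUMO of partner B at B3LYP-D3(BJ)/def2-SVP, 5.7 eV.

Energies come next. Energies are given in free energy (low modes after Grimme, 1 atm) at ωB97M-V/def2-TZVP//B3LYP-D3(BJ)/def2-SVP in the gas phase and a barrier is counted from the separated molecules, unless something else is named. Distortion comes at a price for each partner, and the electronic distortion energy of partner A at B3LYP-D3(BJ)/def2-SVP in the gas phase, 43.7 kcal/mol, is larger than that of partner B, 15.8 kcal/mol. Against that stands the interaction: the 43.7 kcal/mol of electronic energy to distort partner A, the 15.8 kcal/mol of electronic energy to distort partner B and the electronic interaction energy of -44.3 kcal/mol between them add up to the barrier of 15.2 kcal/mol in electronic energy above the separated molecules at B3LYP-D3(BJ)/def2-SVP in the gas phase. Over the whole step the calculation arrives at a reaction energy of -5.3 kcal/mol at ωB97M-V/def2-TZVP//B3LYP-D3(BJ)/def2-SVP in the gas phase, in free energy (low modes after Grimme, 1 atm), between the separate, relaxed molecules of the two sides. At this level, the step is more downhill than the forecaster's guess of close to neutral.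

The remaining question is the height of the barrier in free energy. With the saddle point and the minima on both sides kept as optimised at B3LYP-D3(BJ)/def2-SVP, the barrier in free energy (low modes after Grimme, 1 atm) above the separated molecules in the gas phase comes to 26.7 kcal/mol at B3LYP-D3(BJ)/def2-SVP, 29.6 kcal/mol at B3LYP-D3(BJ)/6-31G(d), 34.8 kcal/mol at M06-2X/def2-TZVP, 30.2 kcal/mol at ωB97X-D/def2-SVP and 35.8 kcal/mol at ωB97M-V/def2-TZVP. The blind forecast of 48.0 kcal/mol for the barrier in free energy (low modes after Grimme, 1 atm) above the separated molecules at ωB97M-V/def2-TZVP//B3LYP-D3(BJ)/def2-SVP in the gas phase was 12.2 kcal/mol too high.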